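`CO[C:5]1=[C:4](c2ccccn2)[CH2:2][N:1]=[N:7][CH2:6]1>>CO[C:5]([C:4](c1ccccn1)=[CH2:2])=[CH2:6].[N:1]#[N:7]`

`CO[C:5]1=[C:4](Cl)[CH2:2][N:1]=[N:7][CH2:6]1>>CO[C:5]([C:4](Cl)=[CH2:2])=[CH2:6].[N:1]#[N:7]`

Taken from left to right as drawn, each of the two reactions is a retro-Diels-Alder loss of dinitrogen from a 3,6-dihydropyridazine to a diene.

The 2-pyridyl member and the chloro member share one frame: the left-hand side of each is a single molecule, a six-membered ring of four carbon atoms and two adjacent nitrogen atoms, with a methoxy group on one ring carbon. Around the ring stand C5, C4, C2, N1, N7 and C6, and the methoxy group is on C5. The ring as drawn has double bonds at C4-C5 and N7-N1, and C2 and C6 are methylene carbons. The right-hand side of each holds two molecules, an open-chain diene and dinitrogen. The bond changes are the same in both reactions. C2-N1 and C6-N7 break, and the ring is gone. C2-C4 and C5-C6 rise to double bonds, C4-C5 drops to a single bond, and N7-N1 rises to a triple bond. The one group that is changed is the substituent on C4: a 2-pyridyl group in the 2-pyridyl member, a chlorine atom in the chloro member. On both sides of each reaction it stands on C4, directly on an atom whose bonds change, and C4 is next to C2, one end of the breaking bond C2-N1.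

Two reaction energies within 1.0 kcal/mol of each other are too close to call; otherwise the more negative one is named as the lower; the four numbers rest on the structures optimised at B3LYP-D3(BJ)/def2-SVP, on which the harmonic frequencies are computed at the same level; the four reaction energies are computed at B3LYP-D3(BJ)/def2-SVP for the gas phase; a reaction energy is, for both members, the difference between the separate, relaxed molecules of the two sides, left-hand side subtracted from right-hand side; a molecule's zero-point-corrected energy takes in, beside the electronic energy, the energy that its harmonic vibrations keep at absolute zero. The 2-pyridyl member has a reaction energy of -30.1 kcal/mol in electronic energy, the chloro member one of -35.5 kcal/mol: the chloro member is lower in reaction energy by 5.4 kcal/mol. In the zero-point-corrected energy the reaction energy of the 2-pyridyl member is -34.2 kcal/mol and that of the chloro member -39.5 kcal/mol: a difference of 5.3 kcal/mol, and the chloro member lies lower. On paper, the chloro member's reaction forwards and the 2-pyridyl member's backwards add up to an exchange, whose energy is the chloro member's reaction energy less the 2-pyridyl member's. As the kind of energy changes, the 2-pyridyl member's reaction energy shifts by -4.1 kcal/mol, the chloro member's by -4.0 kcal/mol; with its sign, the difference is -5.4 kcal/mol before and -5.3 kcal/mol after the change, 0.1 kcal/mol apart. In this class, where 315 pairs of 253 reactions are counted, by size, reaction energies shift by 4.0 kcal/mol in the median and differences change by 0.2 kcal/mol; eight in ten differences change by no more than 0.4 kcal/mol; for the 240 pairs that can be ranked in electronic energy, the ranking in the zero-point-corrected energy is the same in 230, reversed in none and too close to call in 10; this pair is one of the pairs counted for the class. If a further pair from the class is to be judged, no correction is applied: the difference in electronic energy is taken over in the zero-point-corrected energy, and eight times out of ten that misses by 0.4 kcal/mol or less; the ranking is kept in 230 of 240 ranked pairs; a difference changes by 0.2 kcal/mol in the median, a reaction energy on its own shifts by 4.0 kcal/mol: at least twice as much; agreement between the two settings is counted; the accuracy of the harmonic treatment is a separate matter. In this pair the difference changes by 0.1 kcal/mol, within the rule's 0.4 kcal/mol; the chloro member stays the lower member, in electronic energy and in the zero-point-corrected energy.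

How often such an estimate holds was counted on some computed cases of the class; for further cases it may hold less often.

B3LYP-D3(BJ)/def2-SVP puts the electronic reaction energies too high: on the same geometries ωB97M-V/def2-TZVP gives -38.1 kcal/mol for the 2-pyridyl member and -41.5 kcal/mol for the chloro member.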